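Beside the bond I care about sit a pyrazine ring on one side and a phenyl ring with a chlorine next to the join on the other. The neighbouring pyrazine carbon carries a phenyl ring with an ethoxy group at its far end, and further round the pyrazine holds a piperidine through its nitrogen, whose opposite carbon bears a carboxamide and an ethylamino group. Here is the whole thing: `CCNC1(C(N)=O)CCN(c2c[n:2][c:4](-[c:3]3ccc(OCC)c[cH:5]3)[c:6](-[c:10]3[c:1]([Cl:9])ccc[cH:8]3)[n:11]2)CC1`. Turning C6-C10 swings the chlorophenyl ring against the pyrazine, while the ethoxyphenyl ring rides next door on C4.

The energies and coordinates rest on a neural network potential named OrbMol v2. Of the four atoms beside the axis, C1 bears a chlorine, C8 bears a hydrogen, C4 bears an aryl ring and N11 is bare. The step is a biaryl-type turn through the plane. My notes on what the drawing leaves open: Which edge of the chlorophenyl ring meets which pyrazine neighbour at the crossing? How far do the ring planes stand apart at each stop? Which contacts tighten? Does C6-C10 stretch on the way over? Does the angle at C10 open up? Does the ethoxyphenyl ring stay put? What does the crossing cost?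

Now the answers, in order. At the saddle point C4 faces C8 and N11 faces C1. In the first minimum the angle between the two ring planes is about 65°, at the saddle point 1°, in the second minimum about 65°. The torsion angle C4-C6-C10-C1 measures -178° at the saddle point. Where C4 passes C8, C3···H8 closes to 2.14 Å in the transition state. Where N11 passes C1, N11···Cl9 closes to 2.84 Å in the transition structure. C6-C10 is 1.49 Å in the first minimum, 1.51 Å at the saddle point and 1.49 Å in the second minimum. In the first minimum the angle C6-C10-C1 is 122°, at the transition state 125°, in the second minimum 123°. C4-C3 turns as well on the way. The potential was built to copy ωB97M-V/def2-TZVPD. Energies come last in these notes, and the ruler for them is this. The scale is gas-phase electronic energy, from the first minimum. The way over climbs to a saddle point 13.6 kcal/mol above the start. A single initial conformer lies behind the barrier. The end minus the start is 0.4 kcal/mol, too little to call one the lower. Only this passage was computed, not the one that brings C4 past C1.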